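`[N:2]1([C:7](=O)[CH3:3])[CH2:4][CH2:6][CH:5]([c:1]2[nH]nc(-c3ccc(Cl)cc3)c2-c2ccncn2)[CH2:9][CH2:8]1`

An acetyl group on N2 and a pyrazole on C5 are the neighbours to watch when you ask me in one line: how much does this ring pay to move? Here is the molecule: `[N:2]1([C:7](=O)[CH3:3])[CH2:4][CH2:6][CH:5]([c:1]2[nH]nc(-c3ccc(Cl)cc3)c2-c2ccncn2)[CH2:9][CH2:8]1`. Read the moving part off the drawing: it is C4-C6-C5-C9-C8-N2, the whole ring, with C7 of the acetyl group bonded to N2 and C1 of the pyrazole bonded to C5. The step is a piperidine ring leaving its chair. The pyrazole carries a pyrimidine on the carbon beside C1 and a chlorophenyl group on the next carbon along. OrbMol v2 (a neural network potential) supplied the energies and geometries. A forecaster had the drawing and the motion to work from.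

The forecaster began with a chair almost free of strain and reasoned that leaving it forced the torsions around C6-C5 and C5-C9 toward eclipsing, making the barrier mostly the torsional cost of a half-chair-like transition state, as in the parent carbocycle with no nitrogen. N2 then changed the picture: its amide link to C7 kept it nearly planar, the ring was already flattened at that end, and the torsions about C4-N2 and C8-N2 were softer, with no hydrogens on nitrogen to eclipse, which promised to trim both energies a little. Flattening also brought some strain between the acetyl group and C4 or C8, but the forecaster judged it present in both forms and let it cancel, with the acetyl group staying coplanar with N2 throughout. On the other side of the ring, C1 was taken to swing to an isoclinal position and meet slightly more contact with ring hydrogens while the pyrimidine restricted its rotation, which added a little back. Rotation of the pyrazole offered some relief, and the distant chlorophenyl group was counted a spectator. The forecast therefore settled on a barrier slightly below the parent's and a second form also somewhat below the parent's.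

Now the calculation. C1 on C5 is equatorial in the starting chair. The ring begins as a chair and finishes as a twist-boat. The ring's puckering amplitude moves from 0.57 Å through 0.62 Å at the top of the barrier to 0.78 Å. The tilt about C7-N2, counted from flat, is about 5° at the top of the barrier. The scale is gas-phase electronic energy, from the starting form. The climb out of the chair meets a 7.4 kcal/mol barrier. The path began from one starting conformer. The guess for the barrier, 9.8 kcal/mol, came out 2.4 kcal/mol too high. The second minimum sits 4.8 kcal/mol above the first. The twist-boat holds a return barrier of 2.6 kcal/mol. For end minus start the guess, 4.8 kcal/mol, equals what was computed. The potential approximates ωB97M-V with def2-TZVPD. Your answer stops at the twist-boat, with the acetyl group and the pyrazole still on the ring. This is the first leg of a ring inversion; the way on to the other chair was not computed.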